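The bonds to be made and broken can be read from the drawn step, `C1N([C@H](c2ccc(C(C)(C)C)[c:8]c2OC[CH:5]=[CH2:1])c2ccncc2)CC[C@H]1NC(=O)OC(C)(C)C>>N([C@H]1CN(CC1)[C@@H](c1ccncc1)c1c2[c:8](c(C(C)(C)C)cc1)[C@@H:5]([CH2:1])CO2)C(OC(C)(C)C)=O`: C5-C8 forms, no bond is drawn as breaking, and C1-C5 turns into a single bond. The drawing shows a closure of a five-membered ring by an aryl radical onto an allyl group. C8 is the aromatic carbon drawn with neither hydrogen nor substituent, and it carries the unpaired electron in the reactant. One ring neighbour of C8 bears the tert-butyl group; the other bears the ether oxygen. That oxygen is joined through a methylene group to C5, the inner alkene carbon, which has one hydrogen, while C1 is the terminal methylene carbon of the alkene. The remaining aromatic positions include a carbon bearing the stereogenic centre with the pyridine ring and the pyrrolidine nitrogen. In the product, C5 is bonded to C8 and the unpaired electron sits on C1. How close are C5 and C8 in the transition structure, and what length does the alkene bond have there? The computation returns C5-C8 of length 2.29 Å at the saddle, beside C1-C5 at 1.35 Å at the saddle. For comparison, the alkene bond has C1-C5 at 1.32 Å at the start of the path and C1-C5 measuring 1.48 Å at the product end. The new bond in the ring shows a C5-C8 length of 1.54 Å at the path's product end. For the energies, barriers start from the path's first minimum, as gas-phase free energy (Grimme's treatment of low modes, at 298 K and 1 atm). Both energies and geometries stem from OrbMol v2 (a neural network potential). How high is the barrier to this closure? The computed value is a barrier of 3.2 kcal/mol. And where does the step finish? The calculation puts it at a -27.1 kcal/mol reaction energy from one end of the path to the other. The barrier rests on a single initial conformer. The potential stands in for ωB97M-V/def2-TZVPD.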